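`CC[S:3]([CH2:8][CH3:6])=[N:5]S(=O)(=O)c1c(F)c(F)c(F)c(F)c1F`

Two ethyl groups sit on S3 of `CC[S:3]([CH2:8][CH3:6])=[N:5]S(=O)(=O)c1c(F)c(F)c(F)c(F)c1F`, and a double bond joins that sulfur to N5. N5 bears a sulfonyl group, whose sulfur carries two oxygen atoms and a pentafluorophenyl ring with five fluorine atoms; as drawn, N5 has no hydrogen. One of the two ethyl groups carries the labels: its methylene carbon C8 is bonded to S3, and its methyl carbon C6 carries H6, one of the three hydrogens on that carbon. The reaction as drawn is `CC[S:3]([CH2:8][CH3:6])=[N:5]S(=O)(=O)c1c(F)c(F)c(F)c(F)c1F>>[CH2:6]=[CH2:8].CC[S:3][NH:5]S(=O)(=O)c1c(F)c(F)c(F)c(F)c1F`.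

As drawn, from left to right, this step is a syn elimination of a sulfilimine over five centres, the nitrogen taking the beta hydrogen, giving an alkene and a sulfenamide.

H6 is the beta hydrogen and C6 the beta carbon, with C8 standing between C6 and S3. The H6-C6 bond breaks and the H6-N5 bond forms. The C8-S3 bond breaks, which parts the labelled two-carbon unit from the sulfur. C6-C8 rises to a double bond, and these two carbons emerge as ethene, `[CH2:6]=[CH2:8]`, each a methylene end with two hydrogens. The other product, `CC[S:3][NH:5]S(=O)(=O)c1c(F)c(F)c(F)c(F)c1F`, is new in its H6-N5 bond: N5 now bears the former H6, the sulfonyl group and S3, and S3, joined to N5 by a single bond, bears one ethyl group.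

One level throughout, B3LYP-D3(BJ)/def2-SVP, gas phase, geometries and harmonic frequencies included; in this class one molecule passes through the saddle point; each barrier is taken from the reactant at its lowest located minimum. The zero-point energy is the vibrational energy left at absolute zero; the saddle point's share less the starting point's is added to the electronic barrier. On this step a correction of -3.8 kcal/mol links the electronic barrier, 23.7 kcal/mol, to the barrier with zero-point energy, 19.9 kcal/mol. The class is counted over 95 steps: their median correction is -3.7 kcal/mol, and four in five of them fall between -3.9 kcal/mol and -3.5 kcal/mol; the step told here lies inside that range. To estimate a further step of this class, take 3.7 kcal/mol off its electronic barrier and expect to be within 0.2 kcal/mol, as for at least four in five counted steps. Applied here the rule yields 20.0 kcal/mol, the calculation 19.9 kcal/mol; that leaves 0.1 kcal/mol, which is inside the margin. On the same geometries the more reliable ωB97M-V/def2-TZVP gives this step an electronic barrier of 35.1 kcal/mol.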